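The bonds to be made and broken can be read from the two sides of the reaction `CC(C)(C)[S@@:9](=[O:5])[S:4][CH2:6]c1c(F)c(F)c(F)c(F)c1F>>CC(C)(C)[S:9][OH:5].Fc1c(F)c(F)c([CH:6]=[S:4])c(F)c1F`. As drawn, from left to right, this step is a syn elimination of a thiosulfinate over five centres, giving a thiocarbonyl compound and a sulfenic acid. On the product side H6-O5 is the new bond, while H6-C6 and S4-S9 are gone: one bond forms and two break. The reactant is a single molecule, a thiosulfinate in which S9 and S4 are joined to each other. S9 carries a tert-butyl group and the oxygen O5, drawn doubly bonded, and its configuration is marked in the drawing. S4 links S9 to the methylene carbon C6, which bears a pentafluorophenyl group and two hydrogens, H6 being one of them. The five fluorine atoms occupy every position of the aromatic ring other than the one bonded to C6. The product side holds two molecules, and each contains one of the two sulfur atoms. The first is the sulfenic acid, with its tert-butyl group on S9 and the former H6 now on O5; S9-O5 drops to a single bond, and the drawing of this product marks no configuration at S9. The second is a thiocarbonyl compound, a pentafluorophenyl thioaldehyde, in which C6-S4 rises to a double bond and C6 has one hydrogen. At the transition state the reacting atoms H6, C6, S4, S9 and O5 form a ring of five atoms. Throughout this class one molecule becomes two; for both reaction energies the reactant side's energy is taken off the product side's: a difference between the separate, relaxed molecules of the two sides; the geometries, the harmonic frequencies and the energies all come from one level, B3LYP-D3(BJ)/def2-SVP in the gas phase; 298.15 K, every species an ideal gas at 1 atm. The correction of this step is -13.6 kcal/mol: its reaction energy is 18.8 kcal/mol in electronic energy and 5.2 kcal/mol in free energy. The entropy term alone comes to -12.0 kcal/mol: two molecules move and turn freely where one did, and what was vibration is now free motion; zero-point energy and thermal enthalpy make up the other -1.6 kcal/mol of the correction. Over 8,144 computed steps of every class in which one molecule becomes two (up to 24 non-hydrogen atoms), the median of the corrections is -15.1 kcal/mol and four in five fall between -17.1 kcal/mol and -13.3 kcal/mol; where no class is known, take 15.1 kcal/mol off the electronic reaction energy and keep a margin of 2.0 kcal/mol. The margin is too narrow for some kinds of splitting, though, which take off about 18 kcal/mol. Counting this class alone, 83 steps give a median correction of -14.2 kcal/mol, four in five between -15.4 kcal/mol and -13.5 kcal/mol; this step lies inside that range. The finer rule puts the reaction energy in free energy of a further step of the class at its electronic reaction energy less 14.2 kcal/mol, margin 1.2 kcal/mol (how far that range reaches from its median); the margins told here describe the correction's spread, not the reaction energy's accuracy. This step by the coarser rule: 3.7 kcal/mol, against 5.2 kcal/mol from the calculation, a gap of 1.5 kcal/mol, inside that rule's margin of 2.0 kcal/mol. With the class's median instead, 18.8 kcal/mol less 14.2 kcal/mol makes 4.6 kcal/mol, 0.6 kcal/mol away from the computed 5.2 kcal/mol, inside the class's margin of 1.2 kcal/mol; of the two the class's rule lands nearer.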